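In `C[CH:8](C)[N:6]=[C:4]=O>>C[C:8](C)=[N:6][CH:4]=O` you have to make C4-H8 and break C8-H8. Steps of two public data sets, computed anew, with the same pattern of forming, breaking and order-changing bonds between the same elements make up its class. What are you looking at on the left? The reactant is an isocyanate: N6 is double-bonded to C4, and C4 is double-bonded to an oxygen atom. N6 carries an isopropyl group through C8. What sits on C8? Two methyl groups, N6 and H8, the one hydrogen on that carbon. What sits on C4? N6 and the oxygen atom, and no hydrogen at all. N6 bears no hydrogen either; its two neighbours are C8 and C4.

Where does H8 have to go? It leaves C8 and ends on C4, and these two carbons share no bond: N6 stands between them. At the saddle point, C8, N6, C4 and H8 form a ring of four atoms. The two methyl groups stay on C8 through the step, and the oxygen atom stays double-bonded to C4. Both sides of the reaction hold the same atoms, so reactant and product are isomers.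

And what is new in the product? C8-N6 rises to a double bond and N6-C4 drops to a single bond. C8 now bears two methyl groups and a double bond to N6, with no hydrogen left on it. C4 now bears the former H8 and the oxygen atom, a formyl group on N6.

Geometries from B3LYP-D3(BJ)/def2-SVP; on them electronic energies in the gas phase, barriers from the minimum at the reactant end of the path. From M06-2X/def2-TZVP to ωB97M-V/def2-TZVP this step's barrier goes from 80.3 kcal/mol to 77.1 kcal/mol: by -3.2 kcal/mol. Over 44 steps of the class, computed alike, that change has a median of -1.3 kcal/mol; its middle eight tenths run from -2.4 kcal/mol to 0.0 kcal/mol: this step lies under the lower end of that span. In eight of ten or more of these steps the class's median, added to the barrier at M06-2X/def2-TZVP, gave the barrier at ωB97M-V/def2-TZVP to within 1.3 kcal/mol: on a next step of the class computed alike allow for that much. For this step the sum did not come within the allowance: 79.0 kcal/mol, 1.9 kcal/mol from its barrier at ωB97M-V/def2-TZVP; taken as it is, the barrier at M06-2X/def2-TZVP misses that at ωB97M-V/def2-TZVP by 3.2 kcal/mol; this step is itself among the 44 steps counted.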